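A: Start with what is drawn. The reactant is `C/[N:7]=[C:2](N)\[C:3](N)=[CH:8]\N`. N7 carries a methyl group and is doubly bonded to C2. C2 bears an amino group and is singly bonded to C3. C3 bears an amino group too and is doubly bonded to C8, which holds one hydrogen and a third amino group.

B: So a chain of four atoms, N7, C2, C3, C8, with a double bond at each end. And the product?

A: The product is `C[N:7]1[CH:8](N)[C:3](N)=[C:2]1N`. The two ends of the chain are joined, so a ring of four atoms closes. C8-N7 forms. C2-N7 drops to a single bond. C3-C8 drops to a single bond. C2-C3 rises to a double bond.

B: One new bond and three shifts of bond order, all inside the same four atoms. The reacting atoms at the transition state then make up that ring of four. What do you want to know?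

A: Three things. How high is the barrier? Where on the way does the transition state lie? How does the distance between the chain ends develop along the path?

B: Conventions, then, so that the figures can be read.

A: Two of them. For the energies, energies are given in electronic energy at B3LYP-D3(BJ)/def2-SVP in the gas phase, unless something else is named, and a barrier is counted from the minimum at the reactant end of the path. For the bonds, the bond orders are of Wiberg's kind, in the IAO basis.

B: Does the path pass through anything in between?

A: According to the calculation, the path has a single stage.

B: Then walk it from the reactant end. Look at the gap between N7 and C8 where the stretch opens.

A: The calculation gives that at 1% of the stretch of the path in which the bonds change the electronic energy at B3LYP-D3(BJ)/def2-SVP in the gas phase is 25.9 kcal/mol above the minimum at the reactant end of the path, with C8-N7 at 2.58 Å (bond order 0.10).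

B: Next I would look for the top. Where does it stand?

A: By the calculation, the transition state lies at 48% of the stretch of the path in which the bonds change. In terms of the bonds, judged by how far the bond changes have come, the transition state is central.

B: And the new bond itself, where does it reach its midpoint?

A: The calculation finds that C8-N7 is half changed at 51% of the stretch of the path in which the bonds change.

B: Now the height.

A: The calculation gives a barrier of 43.8 kcal/mol in electronic energy above the minimum at the reactant end of the path at B3LYP-D3(BJ)/def2-SVP in the gas phase. With the second functional on the same geometry it gives a barrier of 44.8 kcal/mol in electronic energy above the minimum at the reactant end of the path at ωB97M-V/def2-TZVP//B3LYP-D3(BJ)/def2-SVP in the gas phase.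

B: Go on past the top, toward the ring. What do the chain ends look like on the product side?

A: There the calculation gives that at 76% of the stretch of the path in which the bonds change the electronic energy at B3LYP-D3(BJ)/def2-SVP in the gas phase is 37.5 kcal/mol above the minimum at the reactant end of the path, with C8-N7 at 1.76 Å (bond order 0.72).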